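`CC(=O)C(C)(C)[c:6]1[n:1][s:4][c:9](=O)[o:8]1>>CC(=O)C(C)(C)[C:6]#[N+:1][S-:4].O=[C:9]=[O:8]`

`CC(C)(C1OCCO1)[c:6]1[n:1][s:4][c:9](=O)[o:8]1>>CC(C)(C1OCCO1)[C:6]#[N+:1][S-:4].O=[C:9]=[O:8]`

Taken from left to right as drawn, the one reaction is a loss of carbon dioxide from a 1,3,4-oxathiazol-2-one to a nitrile sulfide and so is the other.

One group is swapped between the two structures: the acetyl member carries an acetyl group where the 1,3-dioxolan-2-yl member carries a 1,3-dioxolan-2-yl group. That group is a ring of five atoms with two oxygens, joined through the carbon between them. On the left-hand side of each reaction stands one molecule, built on the ring of C6, N1, S4, C9 and O8, with a carbonyl oxygen on C9. On the right-hand side stand two molecules: the open chain of C6, N1 and S4, with a formal positive charge on N1 and a formal negative charge on S4, and carbon dioxide, made of C9, O8 and the carbonyl oxygen. In both members, C6-O8 and S4-C9 are gone on the right-hand side, and the ring is gone with them. C6-N1 is drawn there as a triple bond, and C9-O8 rises to a double bond. The swapped group sits on a carbon that also bears two methyl groups, and that carbon is bonded to C6. On both sides of both reactions, the group is one carbon away from C6.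

For both members the reaction energy is taken between the separate, relaxed molecules of the two sides, right-hand side less left-hand side; lower means more negative or less positive, and a lower member is named only where the two differ by more than 1.0 kcal/mol; neither the kind of energy nor the medium changes: each number is an electronic reaction energy in the gas phase; structures are not part of the comparison: reactants and products are those optimised at B3LYP-D3(BJ)/def2-SVP for both levels.

The acetyl member's reaction energy at B3LYP/def2-SVP amounts to 10.9 kcal/mol, the 1,3-dioxolan-2-yl member's to 9.4 kcal/mol; the 1,3-dioxolan-2-yl member's reaction energy is the lower of the two, by 1.5 kcal/mol.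

The acetyl member has a reaction energy of 16.4 kcal/mol at B3LYP-D3(BJ)/def2-SVP, the 1,3-dioxolan-2-yl member one of 14.2 kcal/mol; the 1,3-dioxolan-2-yl member's reaction energy is the lower of the two, by 2.2 kcal/mol.

The difference, the 1,3-dioxolan-2-yl member's reaction energy less the acetyl member's, is itself a reaction energy: that of a formal exchange, the 1,3-dioxolan-2-yl member's reaction run forwards and the acetyl member's run backwards.

The step from B3LYP/def2-SVP to B3LYP-D3(BJ)/def2-SVP changes the reaction energy of the acetyl member by +5.5 kcal/mol and that of the 1,3-dioxolan-2-yl member by +4.8 kcal/mol; with its sign, the difference is -1.5 kcal/mol before and -2.2 kcal/mol after the change, 0.7 kcal/mol apart.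

In this class, where 189 pairs of 157 reactions are counted, by size, reaction energies shift by 4.9 kcal/mol in the median and differences change by 0.1 kcal/mol; eight in ten differences change by no more than 0.3 kcal/mol; 47 pairs can be ranked at B3LYP/def2-SVP, and at B3LYP-D3(BJ)/def2-SVP the ranking is unchanged in 41, reversed in none and lost, as too close, in 6; this pair was itself counted.

Given a further pair from this class, take the difference as it stands at B3LYP/def2-SVP and use that value at B3LYP-D3(BJ)/def2-SVP: eight pairs out of ten stay within 0.3 kcal/mol; the ranking is kept in 41 of 47 ranked pairs; one reaction energy alone shifts by 4.9 kcal/mol in the median, at least double the 0.1 kcal/mol of a difference; the 0.3 kcal/mol reflects how the differences scatter, not how accurate either level is.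

This pair's own difference changes by 0.7 kcal/mol between the two settings, outside the rule's 0.3 kcal/mol; at B3LYP/def2-SVP as at B3LYP-D3(BJ)/def2-SVP, the lower reaction energy belongs to the 1,3-dioxolan-2-yl member.

How often such an estimate holds was counted on some computed cases of the class; for further cases it may hold less often.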